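Look first at the groups on the reacting atoms, as you see them drawn: `C[C:8]#[CH:9].C[S:7][OH:1]>>C/[CH:8]=[CH:9]/[S@:7](C)=[O:1]`. As drawn, from left to right, this step is a syn addition of a sulfenic acid to an alkyne over five centres, giving the vinyl sulfoxide. What sits on those atoms? C8 bears a methyl group, C9 bears one hydrogen, and S7 bears a methyl group beside O1. Which molecules do you have on the two sides? On the left stand the alkyne `[CH:9]#[C:8]C` and the sulfenic acid `C[S:7][OH:1]`, with H1 on O1. On the right stands one molecule, the vinyl sulfoxide `C/[CH:8]=[CH:9]/[S@:7](C)=[O:1]`. Which bonds are new? C8-H1 forms and C9-S7 forms. Which bond is gone? O1-H1 breaks, and H1 passes from O1 to C8. C8-C9 is drawn triple on the left and double on the right. The sulfur-oxygen link is drawn single on the left and double on the right. What does S7 carry on the product side? It carries O1, its methyl group and C9, and it is drawn as a stereocentre. All energies are electronic energies in the gas phase; one set of geometries, optimised at B3LYP-D3(BJ)/def2-SVP, serves both levels; a reaction energy is the difference between the separate, relaxed molecules of the two sides. The reaction energy of this step is -19.6 kcal/mol at B3LYP/def2-SVP, -24.7 kcal/mol at B3LYP-D3(BJ)/def2-SVP: the reaction energy shifts by -5.1 kcal/mol. In this class, with 289 steps counted, the shift has its median at -7.2 kcal/mol; -9.7 kcal/mol to -5.6 kcal/mol holds eight of ten; among those counted, this step lies over that span. For a further step of this class, the estimate of the reaction energy at B3LYP-D3(BJ)/def2-SVP is the value at B3LYP/def2-SVP less 7.2 kcal/mol, allowing 2.5 kcal/mol, as far as that span reaches from the median; such a margin covers the move from one level to the other and says nothing of the error left at the second. Applied to this step, the rule turns -19.6 kcal/mol into -26.8 kcal/mol (less 7.2 kcal/mol); the value computed at B3LYP-D3(BJ)/def2-SVP is -24.7 kcal/mol; 2.1 kcal/mol apart, inside the margin; a step beyond the span's end nearer the median can still lie inside the margin, which is the span's longer side.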